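How far along its path does the saddle point of this step lie, and where does that place stand among the steps of its class?

On the left side, `CC(C)C[C:8]([C:6](C)=[O:1])=[C:4]=[O:5]` carries an isobutyl group on C8 and a methyl group on C6. C6 is a carbonyl carbon with a double bond to O1, and C8 joins it to C4, which holds O5 by a double bond; C8, C4 and O5 make up the ketene unit. The partner `C[C:2]#[CH:3]` carries a methyl group on C2 and a hydrogen on C3, and these two carbons share the triple bond. On the right side stands `CC(C)C[c:8]1[c:6](C)[o:1][c:2](C)[cH:3][c:4]1=[O:5]`, in which each group keeps its place: isobutyl on C8, methyl on C6, methyl on C2, hydrogen on C3 and O5 on C4.

The step drawn here, read from left to right, is a [4+2] cycloaddition of an alpha-oxoketene with an alkyne to a 4H-pyran-4-one.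

Two bonds form, and each joins one reactant to the other. O1-C2 is a new bond from the carbonyl oxygen of the oxoketene to the alkyne carbon that bears the methyl group. C4-C3 is a new bond from the central ketene carbon to the alkyne carbon that bears the hydrogen. Every atom of both reactants reappears in the product, and nothing leaves.

The product has a ring of six members, five carbons and one oxygen. Read round from the oxygen, it runs O1, C6, C8, C4, C3, C2 and back to O1, and O5 stands outside it as the carbonyl oxygen on C4.

The other bonds are read from the Kekulé drawing of the product. O1-C6 drops to a single bond. C8-C4 drops to a single bond. C6-C8, a single bond in the oxoketene, rises to a double bond. C2-C3 drops from a triple to a double bond.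

The four atoms that take the new bonds are O1, C2, C4 and C3. The substituents stand on them or right beside them: the methyl group on C2 and the hydrogen on C3 directly, the methyl group on C6 next to O1, and the isobutyl group on C8 next to C4.

How far have O1-C2 and C4-C3 come at the saddle point of this step?

Counted from the complex of the two partners, the energies are electronic, at B3LYP-D3(BJ)/def2-SVP in the gas phase; how far a bond has come is measured by the share made of its change in Wiberg bond order from end to end of the path. This step's barrier is 19.8 kcal/mol and its reaction energy -61.0 kcal/mol. At the saddle point O1-C2 measures 2.34 Å (bond order 0.11) and C4-C3 measures 1.98 Å (bond order 0.39). There the two forming bonds have come 23% of their way on the mean; in its class, 102 steps computed alike, the median is 24% and eight of ten lie between 15% and 27%: this step lies inside that span. Of these steps the half with a reaction energy of -58.8 kcal/mol or under has its saddle points at a median of 21%, the other half at 26%: in this class the bonds have come less far at the saddle points of the more downhill steps; this step is of the more downhill half. Over 116 classes computed alike the classes' saddle points lie at a median of 27% in the most downhill third of the classes, by their median reaction energies (-107.7 kcal/mol to -31.9 kcal/mol), of 40% in the middle third and of 51% in the third at the uphill end (-6.0 kcal/mol to +37.8 kcal/mol); this step's class, at -58.8 kcal/mol, stands in the first third; for related steps textbooks know this direction, the more downhill the earlier the saddle point, as the Hammond postulate. In 0 of every 100 steps of this step's class the bond that stands in O1-C2's place is further along at the saddle point than the one in C4-C3's, in 81 the other way round; in 19 the two are level or no call can be made; in this step C4-C3 is the further along. A next step of this step's class has 9 points to allow for around the class's median: eight of ten or more of its steps keep within that; less far the more downhill that next step is.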